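In `C[C:1]1(C)[O:8][CH:2]=[C:5]1c1ccccc1F`, C1 is a quaternary carbon: it carries two methyl groups and is bonded to both O8 and C5. C5 carries an ortho-fluorophenyl group and is joined by the drawn double bond to C2, and C2 carries one hydrogen and is bonded to O8. The reactant holds a four-membered ring with one oxygen atom in it. The reaction as drawn is `C[C:1]1(C)[O:8][CH:2]=[C:5]1c1ccccc1F>>C[C:1](C)=[C:5](c1ccccc1F)[CH:2]=[O:8]`. The step drawn here, read from left to right, is a four-electron ring opening of a 2H-oxete. Read from the two structures, O8-C1 breaks. O8-C2 rises to a double bond, C5-C1 rises to a double bond, and C2-C5 drops to a single bond. Both methyl groups stay on C1, the fluorophenyl group stays on C5, and C2 with O8 ends as an aldehyde group.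

How high is the barrier to this change? From which point is it counted, and how far does the number move when the same geometries meet other levels of theory? Where does the step end?

For the energies that now enter, unless something else is named, an energy here is an electronic energy at ωB97M-V/def2-TZVP on geometries from B3LYP-D3(BJ)/def2-SVP in the gas phase and a barrier is counted from the reactant at its lowest located minimum. On that count, the step has a 27.9 kcal/mol barrier in electronic energy above the reactant at its lowest located minimum at ωB97M-V/def2-TZVP//B3LYP-D3(BJ)/def2-SVP in the gas phase. A further starting point lies on the path itself: followed from the saddle point toward the reactant, the path ends in a minimum. The same saddle point carries a 27.0 kcal/mol barrier in electronic energy above the minimum at the reactant end of the path at ωB97M-V/def2-TZVP//B3LYP-D3(BJ)/def2-SVP in the gas phase.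

The geometries can stay as they are while the method for the energy is exchanged. Across these methods, the barrier in electronic energy above the reactant at its lowest located minimum in the gas phase, always with the saddle point and the minima on both sides as optimised at B3LYP-D3(BJ)/def2-SVP, comes to 23.8 kcal/mol at B3LYP-D3(BJ)/def2-SVP, 31.3 kcal/mol at M06-2X/6-31G(d), 30.4 kcal/mol at M06-2X/def2-TZVP and 27.9 kcal/mol at ωB97M-V/def2-TZVP. Two of these values are next set against the first in that row. In the first comparison, going from B3LYP-D3(BJ)/def2-SVP to M06-2X/6-31G(d)//B3LYP-D3(BJ)/def2-SVP, in electronic energy in the gas phase, raises the barrier, counted from the reactant at its lowest located minimum, by 7.5 kcal/mol. In the second, going from B3LYP-D3(BJ)/def2-SVP to M06-2X/def2-TZVP//B3LYP-D3(BJ)/def2-SVP, in electronic energy in the gas phase, raises the barrier, counted from the reactant at its lowest located minimum, by 6.6 kcal/mol.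

Last comes a continuum medium around the molecule, with two models for each of two solvents. For the first solvent, at B3LYP-D3(BJ)/def2-SVP, in electronic energy, a conductor-like polarizable continuum model of acetonitrile in place of the gas phase lowers the barrier, counted from the reactant at its lowest located minimum, by 1.6 kcal/mol. In the second model of that solvent, at B3LYP-D3(BJ)/def2-SVP, in electronic energy, the SMD (solvation model based on density) continuum model of acetonitrile in place of the gas phase lowers the barrier, counted from the reactant at its lowest located minimum, by 1.4 kcal/mol. For the other solvent, at B3LYP-D3(BJ)/def2-SVP, in electronic energy, a conductor-like polarizable continuum model of toluene in place of the gas phase moves the barrier, counted from the reactant at its lowest located minimum, by 0.9 kcal/mol: the two values count as about the same. In its second model, at B3LYP-D3(BJ)/def2-SVP, in electronic energy, the SMD (solvation model based on density) continuum model of toluene in place of the gas phase moves the barrier, counted from the reactant at its lowest located minimum, by 0.9 kcal/mol: the two values count as about the same.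

The path leads to the open-chain product `C[C:1](C)=[C:5]([CH:2]=[O:8])c1ccccc1F`, whose aldehyde group is attached to C5. The step has a -18.6 kcal/mol reaction energy in electronic energy between the minima at the two ends of the path at B3LYP-D3(BJ)/def2-SVP in the gas phase. The same two ends show a -16.7 kcal/mol reaction energy in electronic energy between the minima at the two ends of the path at ωB97M-V/def2-TZVP//B3LYP-D3(BJ)/def2-SVP in the gas phase.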